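Notes to self on one swapped group. Two dienes meet the same partner, `N#C/[CH:8]=[CH:1]/Cl`, where C8 carries the cyano group and C1 carries the chlorine. The diene `C/[CH:7]=[CH:4]/[CH:3]=[CH:9]/OC` has a methyl group on C7 and a methoxy group on C9. The diene `C/[CH:7]=[CH:4]/[CH:3]=[CH:9]/C#N` keeps the methyl group on C7 and has a cyano group on C9. Nothing else differs between the two members. Reading the bonds off the drawings: C9-C1 forms and C7-C8 forms, closing a ring of six atoms. C4-C3 rises to a double bond. C7-C4 drops to a single bond, and so do C3-C9 and C8-C1. The varied group sits directly on C9, an atom that takes a new bond.

What should swapping that group do? The forecaster reasoned that the cyano group and the chlorine would make the partner electron-poor. It thought a methoxy group on C9 would make the diene more nucleophilic and shrink the orbital gap to that partner. It reasoned that a cyano group on C9 would pull density out of the diene and leave a mismatched pair. The forecaster concluded that the methoxy member should have the lower barrier by a clear margin.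

For all energies below, the level is ωB97M-V/def2-TZVP//B3LYP-D3(BJ)/def2-SVP in the gas phase and the energies are given in electronic energy, unless something else is named; a barrier is counted from the separated molecules. The blind forecast that the methoxy member would have the lower barrier holds: the barrier in electronic energy above the separated molecules at ωB97M-V/def2-TZVP//B3LYP-D3(BJ)/def2-SVP in the gas phase for the cyano member, 21.1 kcal/mol, is higher than that for the methoxy member, 19.6 kcal/mol. On the size of the gap, the blind forecast of 6.0 kcal/mol for the gap by which the methoxy member would lie below the other, both barriers taken in electronic energy above the separated molecules at ωB97M-V/def2-TZVP//B3LYP-D3(BJ)/def2-SVP in the gas phase, came out 4.5 kcal/mol too large. Member against member in the calculation, the barrier in electronic energy above the separated molecules at ωB97M-V/def2-TZVP//B3LYP-D3(BJ)/def2-SVP in the gas phase of the cyano member lies 1.5 kcal/mol above that of the methoxy member. For a second reading of the two barriers, the barrier in electronic energy above the separated molecules at B3LYP-D3(BJ)/def2-SVP in the gas phase for the cyano member, 15.3 kcal/mol, is higher than that for the methoxy member, 13.9 kcal/mol.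

Now to the transition states, both endo, with six reacting atoms in the ring. For what comes next, the bond orders are of Wiberg's kind, in the IAO basis and the charges are IAO charges, at B3LYP-D3(BJ)/def2-SVP. How far have C9-C1 and C7-C8 come in each member? At the transition state of the methoxy member, C7-C8 and C9-C1 are about equally far along, and C9-C1 and C7-C8 are about equally far along at the transition state of the cyano member. The transition state is early in both members. Setting the pair side by side, the two members are about the same in the mean share of their change in bond order that the two forming bonds have made, the charge on C8 and the synchronicity, all at the transition state. The end of the step is the other thing to check for both members: the reaction energy in electronic energy between the separate, relaxed molecules of the two sides at ωB97M-V/def2-TZVP//B3LYP-D3(BJ)/def2-SVP in the gas phase for the cyano member, -39.2 kcal/mol, is higher than that for the methoxy member, -41.2 kcal/mol.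

That leaves the charges on the reacting carbons, starting where the group was swapped. C9 carries the methoxy group in one member and the cyano group in the other. The charge on C9 at the transition state of the cyano member, -0.17 e, is more negative than that at the transition state of the methoxy member, 0.09 e. C7, at the other end of the diene, carries the methyl group in both. The charge on C7 at the transition state of the cyano member, -0.06 e, is more positive than that at the transition state of the methoxy member, -0.09 e. C1 is the carbon of the partner that bonds to C9. The charge on C1 at the transition state of the methoxy member, -0.16 e, is more negative than that at the transition state of the cyano member, -0.12 e. Does the charge on C1 go along with the barrier in this pair? In this pair the lower barrier in electronic energy above the separated molecules at ωB97M-V/def2-TZVP//B3LYP-D3(BJ)/def2-SVP in the gas phase goes with the more negative charge on C1 at the transition state.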